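`[CH3:3][OH:6].CC(C)(c1ccccn1)[CH:9]=[O:5]`

The aldehyde carbon C9 carries one hydrogen and a double bond to O5, and its neighbouring carbon holds two methyl groups and a pyridine ring, joined through the ring carbon next to the ring nitrogen. That neighbour has no hydrogen of its own. On the other molecule, the carbon C3 carries three hydrogens, among them H3, and a single bond to O6, which carries H6. The reaction as drawn is `[CH3:3][OH:6].CC(C)(c1ccccn1)[CH:9]=[O:5]>>[CH2:3]=[O:6].CC(C)(c1ccccn1)[CH2:9][OH:5]`. The step drawn here, read from left to right, is an uncatalysed transfer of two hydrogens from an alcohol to a carbonyl group.

The alcohol is methanol, `[CH3:3][OH:6]`, with one carbon, one oxygen and four hydrogens, of which H3 and H6 are the two that change partners. The carbonyl partner is the aldehyde `CC(C)([CH:9]=[O:5])c1ccccn1`. Its ring has six members, five carbons and one nitrogen. The ring nitrogen stands three bonds from C9 and takes part in none of the bond changes as drawn. The two methyl groups and the ring appear unchanged on both sides of the arrow.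

On the methanol side, the H3-C3 bond breaks and the O6-H6 bond breaks. On the aldehyde side, the H3-C9 bond forms and the H6-O5 bond forms. H3 is bonded to carbon on both sides of the arrow, to C3 on the left and to C9 on the right. H6 is bonded to oxygen on both sides, to O6 on the left and to O5 on the right. The C3-O6 bond rises to a double bond. The C9-O5 bond drops to a single bond.

New on the right are formaldehyde, `[CH2:3]=[O:6]`, where C3 keeps two hydrogens, and the alcohol `CC(C)([CH2:9][OH:5])c1ccccn1`, where C9 now bears two hydrogens and O5 bears a hydrogen of its own.

Both barriers count from the separated molecules, at B3LYP-D3(BJ)/def2-SVP, with geometries and harmonic frequencies of that level, as ideal gases at 298.15 K and 1 atm each; in this class two molecules meet at the saddle point. From electronic to Gibbs free energy a barrier adds three changes: zero-point energy, thermal enthalpy, and entropy times minus the temperature. In electronic energy 19.7 kcal/mol, in free energy 29.8 kcal/mol: this reaction's correction comes to +10.1 kcal/mol. By itself the entropy term is +13.4 kcal/mol: two molecules that moved freely are one unit at the saddle point, and that motion is now vibration. Four in five of 91 counted reactions of the class show a correction from +8.9 kcal/mol to +10.4 kcal/mol, median +9.7 kcal/mol; here it lies inside that range. Adding 9.7 kcal/mol to the electronic barrier of each of these reactions gave the one in free energy to within 0.8 kcal/mol in at least four cases in five: the margin to keep. 19.7 kcal/mol plus 9.7 kcal/mol makes 29.4 kcal/mol; computed: 29.8 kcal/mol; the gap, 0.4 kcal/mol, lies inside the margin. With the geometries unchanged, a better level, ωB97M-V/def2-TZVP, gives this step an electronic barrier of 28.7 kcal/mol.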